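`Br[C:6]#[N+:7][O-:3].CCN(C)[C:5]#[N:4]`

Bromine sits directly on C6, the carbon of the nitrile oxide `[O-][N+]#CBr`, and an amino nitrogen carrying one ethyl and one methyl group sits directly on C5, the carbon of the nitrile `CCN(C)C#N`. The reaction as drawn is `Br[C:6]#[N+:7][O-:3].CCN(C)[C:5]#[N:4]>>CCN(C)[c:5]1[o:3][n:7][c:6](Br)[n:4]1`. The step drawn here, read from left to right, is a 1,3-dipolar cycloaddition of a nitrile oxide to a nitrile.

In the nitrile oxide, C6 is joined to N7 by a triple bond, and N7 is joined to the terminal oxygen O3 by a single bond. N7 carries the formal positive charge and O3 the formal negative charge. Bromine is the only other neighbour of C6, and the molecule holds no hydrogen atom. In the nitrile, C5 is joined to the terminal nitrogen N4 by a triple bond, and the amino nitrogen is the only other neighbour of C5. That amino nitrogen is not one of the reacting atoms and bears no hydrogen. Neither partner contains a ring.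

Two bonds form, each between an end of one partner and an end of the other. C6-N4 joins the bromine-bearing carbon to the nitrile nitrogen, and O3-C5 joins the oxygen to the carbon that bears the amino group. C6-N7 drops to a double bond, and N4-C5 drops to a double bond as well. O3 keeps N7 as a neighbour. These two new bonds close a five-membered ring that runs through O3, N7, C6, N4 and C5 in that sequence and carries no formal charges, with bromine on C6 and the amino group on C5. Every atom of both partners is present in the product.

Counted from the separated molecules: electronic energies, gas phase, geometries from B3LYP-D3(BJ)/def2-SVP throughout. This step's barrier reads 7.0 kcal/mol at B3LYP-D3(BJ)/def2-SVP and 10.7 kcal/mol at ωB97M-V/def2-TZVP, a move by +3.7 kcal/mol. For that change the class's median is +3.8 kcal/mol over 32 steps computed alike; eight of ten lie between +3.2 kcal/mol and +4.5 kcal/mol; this step lies inside that span. Add the class's median to a barrier at B3LYP-D3(BJ)/def2-SVP: in eight of ten or more of these steps the sum lay within 0.7 kcal/mol of the barrier at ωB97M-V/def2-TZVP; on a next step of the class allow for as much. This step's own sum, 10.8 kcal/mol, misses its barrier at ωB97M-V/def2-TZVP by 0.1 kcal/mol: within the allowance; with nothing added the two barriers lie 3.7 kcal/mol apart; this step is itself among the 32 steps counted.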